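`COC(=O)[C:2](C#N)=[N+:4]=[N-:5].C[Se][CH:6]=[CH2:9]`

Two bonds have to be made: C2-C6 forms and N5-C9 forms. No bond of the drawn structures is broken outright. The reaction is `COC(=O)[C:2](C#N)=[N+:4]=[N-:5].C[Se][CH:6]=[CH2:9]>>COC(=O)[C@@:2]1(C#N)[N:4]=[N:5][CH2:9][C@H:6]1[Se]C`. The first molecule, `COC(=O)[C:2](C#N)=[N+:4]=[N-:5]`, carries on C2 an ester group, a cyano group and the chain of two nitrogen atoms, N4 and N5, drawn with a positive formal charge on N4 and a negative one on N5. The second molecule, `C[Se][CH:6]=[CH2:9]`, is an alkene in which C6 bears the methylselanyl group and C9 is the methylene end. In the product, `COC(=O)[C@@:2]1(C#N)[N:4]=[N:5][CH2:9][C@H:6]1[Se]C`, the atoms C2, N4, N5, C9 and C6 are joined into a ring of five members. C2 has become a centre with four substituents, and the selenium atom stands on the neighbouring ring carbon C6. The drawn structures show further changes inside this set of atoms. C2-N4 drops to a single bond. C6-C9 drops to a single bond. The formal charges on the two nitrogen atoms are gone in the product, where N4 and N5 are drawn with a double bond between them. At the transition state the reacting atoms form a ring of five atoms, with the ester carbonyl group s-cis to the reacting C2-N4 double bond.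

Several questions are open. How many stages does the path have? Where in the course of the bond changes does the transition state lie? How high is the barrier? What do the two new bonds look like at the points along the way?

Two conventions are needed for the walk along the path. On the scale used for the bonds, by bond order is meant the Wiberg bond order in the IAO basis. On the energies, barriers are counted from the complex of the two partners; unless something else is named they are given in electronic energy, in the gas phase, at B3LYP-D3(BJ)/def2-SVP.

The walk starts near the reactant end, where the two contacts between the molecules are the thing to look at: at 25% of the stretch of the path in which the bonds change the electronic energy at B3LYP-D3(BJ)/def2-SVP in the gas phase is 19.5 kcal/mol above the complex of the two partners, with C2-C6 at 2.55 Å (bond order 0.13), N5-C9 at 2.21 Å (0.22). As for the number of stages, along the path the bonds change in one stage.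

The next thing to locate is the top of the energy profile. In the calculation, the transition state comes at 44% of the stretch of the path in which the bonds change. Judged by how far the bond changes have come, the transition state is early. The climb to this point is a barrier in electronic energy above the complex of the two partners at B3LYP-D3(BJ)/def2-SVP in the gas phase that comes to 23.3 kcal/mol. A single-point energy on the same geometries yields a barrier in electronic energy above the complex of the two partners at ωB97M-V/def2-TZVP//B3LYP-D3(BJ)/def2-SVP in the gas phase that comes to 27.6 kcal/mol.

How does each of the new bonds progress on its own scale? For the carbon-carbon contact, C2-C6 reaches half of its change at 60% of the stretch of the path in which the bonds change. For the nitrogen-carbon contact, N5-C9 reaches half of its change at 46% of that stretch.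

What remains is the product end of the stretch. There the lengths of the two ring-closing contacts can be set against ordinary single bonds, and the energy can be read against the starting complex: at 98% of the stretch of the path in which the bonds change the electronic energy at B3LYP-D3(BJ)/def2-SVP in the gas phase is 5.2 kcal/mol below the complex of the two partners, with C2-C6 at 1.74 Å (bond order 0.85), N5-C9 at 1.50 Å (0.98).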